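Bonds to make and break, by label, in `C[S@@:8](=[O:4])[CH2:5][CH2:7]CC#N>>C[S:8][OH:4].N#CC[CH:7]=[CH2:5]`. The step drawn here, read from left to right, is a sulfoxide syn elimination. One bond forms, H7-O4, and two break, H7-C7 and C5-S8, while C7-C5 rises to a double bond and S8-O4 drops to a single bond.

The reactant is one open chain, with no ring drawn anywhere: a methyl group on S8 at one end, the cyano group at the other. S8 is drawn as a stereocentre and carries three groups: that methyl group, O4 on a double bond, and the chain through C5. C5 is a methylene carbon joined to S8 and C7. C7 is a methylene carbon too: it bears H7, a second hydrogen that stays where it is, and a further methylene carrying the cyano group. Three methylene carbons thus lie between sulfur and the cyano group, and of these C5 and C7 are the reacting ones. No bond to the third methylene or to the cyano group changes. H7 and O4 are not bonded in the reactant; the path between them as drawn runs through C7, C5 and S8.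

Two molecules come out. The sulfenic acid `C[S:8][OH:4]` has a new bond from O4 to H7, and S8 now bears the methyl group and O4, with C5 gone from it. The alkene `[CH2:5]=[CH:7]CC#N` has its new double bond between C7 and C5, which leaves C5 as a methylene end and C7 with one hydrogen and the methylene carrying the cyano group.

On geometries from B3LYP-D3(BJ)/def2-SVP throughout: electronic energies in the gas phase, with barriers from the reactant at its lowest located minimum. From M06-2X/def2-TZVP to ωB97M-V/def2-TZVP this step's barrier goes from 33.5 kcal/mol to 35.2 kcal/mol: by +1.7 kcal/mol. Its class, 60 steps computed alike, has a median of +1.6 kcal/mol for that change, with eight of ten from +1.2 kcal/mol to +1.8 kcal/mol: this step lies inside that span. In eight of ten or more of these steps the class's median, added to the barrier at M06-2X/def2-TZVP, gave the barrier at ωB97M-V/def2-TZVP to within 0.4 kcal/mol: on a next step of the class computed alike allow for that much. This step's own sum, 35.1 kcal/mol, misses its barrier at ωB97M-V/def2-TZVP by 0.1 kcal/mol: within the allowance; without the median added the miss is 1.7 kcal/mol; this step is one of the 60 steps counted.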